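Question: how does `NC(CO)C(=O)O` split into `N/C=C/O` and `O=CO` in one step, in what sequence do the bonds change, and how high is the barrier?

Start with the structure as drawn, `N[CH:3]([C:7](=O)O)[CH2:5]O`. C3 is the central carbon. It bears the amino group, the carboxyl carbon C7 and the hydroxymethyl carbon C5. C5 carries a hydroxyl group and the hydrogen H5. C7 is bonded to a carbonyl oxygen and to a hydroxyl group. To reach the products, H5 has to go from C5 to C7. The bond C7-H5 forms, C5-H5 breaks, and C3-C7 breaks. The bond C3-C5 rises to a double bond. The carboxyl group then leaves as its own molecule with the former H5 on C7. The fragment that remains keeps the amino group on C3 and the hydroxyl group on C5. At the transition state the reacting atoms C7, C3, C5 and H5 form a ring of four atoms.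

What would one say from the structures alone? The forecaster reasoned that the hydrogen would have to cross directly within the small ring, with no catalyst or relay to help, and it expected a costly step on that ground. The forecaster thought that the hydroxyl and amino groups would act as donors, so that the hydrogen should move with hydride-like character toward the carbonyl carbon. It reasoned that the bond from C5 to the hydrogen would therefore loosen ahead of the carbon-carbon cleavage. The forecaster pictured the carbon-carbon separation as a second phase, so that the path would run in two stages. The forecaster judged that the bond changes would be partly developed at the saddle point, and it expected a central transition state.

Now follow the computed path. A word on conventions comes before any number: unless something else is named, an energy here is an electronic energy at B3LYP-D3(BJ)/def2-SVP in the gas phase, and a barrier is counted from the minimum at the reactant end of the path, and the bond orders are of Wiberg's kind, in the IAO basis.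

The place to look near the top is the hydrogen between its two carbons, with the carbon-carbon bond beside it: 25% into the stretch of the path in which the bonds change, the electronic energy at B3LYP-D3(BJ)/def2-SVP in the gas phase stands at 78.3 kcal/mol above the minimum at the reactant end of the path; C7-H5 is 1.29 Å long (bond order 0.62), C5-H5 is 1.82 Å long (0.22), C3-C7 is 1.55 Å long (0.88). Where the summit lies is stated directly: the transition state comes at 27% of the stretch of the path in which the bonds change. On its position, the blind forecast that the transition state would be central holds: judged by how far the bond changes have come, the transition state is central.

The climb to that summit comes out as a barrier of 78.4 kcal/mol in electronic energy above the minimum at the reactant end of the path at B3LYP-D3(BJ)/def2-SVP in the gas phase. Single-point energies on the same geometries give a barrier of 81.1 kcal/mol in electronic energy above the minimum at the reactant end of the path at ωB97M-V/def2-TZVP//B3LYP-D3(BJ)/def2-SVP in the gas phase. Regarding the height, the blind forecast of 72.0 kcal/mol for the barrier in electronic energy above the minimum at the reactant end of the path at B3LYP-D3(BJ)/def2-SVP in the gas phase came out 6.4 kcal/mol too low.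

Next, the sequence. For the two bonds to the hydrogen, along the path C5-H5 and C7-H5 change together. The carbon-carbon bond has its own mark on the path: C3-C7 reaches half of its change at 65% of the stretch of the path in which the bonds change. The blind forecast that C5-H5 would change before C3-C7 along the path holds: along the path C3-C7 lags behind C5-H5. Concerning the shape of the path, the forecast that the path would run in two stages does not hold: the path has a single stage.

What remains to inspect is the product end, where the question is how far apart C3 and C7 stand while the former H5 sits on C7: 98% into the stretch of the path in which the bonds change, the electronic energy at B3LYP-D3(BJ)/def2-SVP in the gas phase stands at 44.8 kcal/mol above the minimum at the reactant end of the path; C7-H5 is 1.11 Å long (bond order 0.90), C5-H5 is 2.52 Å long (0.00), C3-C7 is 2.28 Å long (0.15).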